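In `C=[CH:5]C.N=[C:7]=[N:4]C=O>>[H]/N=[C:7](/[NH:4]C=O)[C:5](=C)C`, the bonds to be made are C7-C5 and N4-H5, and the bond to be broken is C5-H5. C5 is the central carbon of the alkene, bearing the methyl group and the methylene end, and it keeps both. What it gives up is H5, which passes to N4, the nitrogen that carries the formyl group. C7, the central carbon of the nitrogen-carbon-nitrogen chain, takes C5 as a new neighbour, and N4-C7 drops to a single bond. The other nitrogen stays doubly bonded to C7. At the saddle point the reacting atoms C5, H5, N4 and C7 form a ring of four atoms.

That saddle point and the minima on both sides were optimised at B3LYP-D3(BJ)/def2-SVP, in the gas phase; each other level here is a single point on those geometries. How high is this barrier at the level of the geometry? What does each of the other levels give for it, and how large is each shift? Barriers are counted from the separated molecules; unless something else is named they are given in electronic energy, in the gas phase, at B3LYP-D3(BJ)/def2-SVP.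

The step carries a 53.6 kcal/mol barrier in electronic energy above the separated molecules at B3LYP-D3(BJ)/def2-SVP in the gas phase. The single points come next, in the order of their names. The first of them returns a 58.8 kcal/mol barrier in electronic energy above the separated molecules at B3LYP/def2-SVP//B3LYP-D3(BJ)/def2-SVP in the gas phase. The second returns a 59.5 kcal/mol barrier in electronic energy above the separated molecules at M06-2X/def2-TZVP//B3LYP-D3(BJ)/def2-SVP in the gas phase.

The shifts against the level of the geometry take the same order. At B3LYP-D3(BJ)/def2-SVP, in electronic energy, the D3(BJ) dispersion term lowers the barrier, counted from the separated molecules, by 5.3 kcal/mol. For the other single point, in electronic energy in the gas phase, the change from B3LYP-D3(BJ)/def2-SVP to M06-2X/def2-TZVP//B3LYP-D3(BJ)/def2-SVP raises the barrier, counted from the separated molecules, by 5.9 kcal/mol.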